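Which bonds have to be made and broken in `N#CC[C:5](CC#N)=[S+:2][O-:4].c1coc([C:3]#[CH:8])n1>>N#CC[C:5]1(CC#N)[S:2][O:4][CH:8]=[C:3]1c1ncco1`?

Two bonds have to be made, C5-C3 and O4-C8, and no bond has to be broken outright. The step drawn here, read from left to right, is a 1,3-dipolar cycloaddition of a sulfine (a thiocarbonyl oxide) to an alkyne.

Let us take the molecules one at a time. In the sulfine, C5 is drawn with a double bond to S2, S2 carries a formal positive charge, and O4, bound to S2, carries a formal negative charge. C5 also bears two identical substituents, each a cyanomethyl group: a methylene carbon carrying a cyano group. The alkyne is terminal. C8 carries a hydrogen, and C3 carries the oxazole ring, attached through the ring carbon that stands between the ring oxygen and the ring nitrogen.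

Now pair up the ends. C5-C3 joins the carbon end of the sulfine to the alkyne carbon bearing the oxazole ring, and O4-C8 joins the oxygen end to the alkyne carbon bearing the hydrogen. These two new bonds close a ring that runs C5, S2, O4, C8, C3. C5-S2 drops to a single bond, and the formal charges on S2 and O4 are gone from the drawing. C3-C8, a triple bond in the alkyne, is a double bond in the product, where C5 bears both cyanomethyl groups.

Barriers are told in electronic energy, at B3LYP-D3(BJ)/def2-SVP; nothing was optimised in a solvent model: the gas-phase geometries are kept, and the energy in such a model is computed on them as they are; a barrier is counted from the separated molecules. The barrier of this step is 5.9 kcal/mol in the gas phase, 9.3 kcal/mol in a conductor-like polarizable continuum model of toluene; that makes a shift of +3.4 kcal/mol. Looking at all 695 counted steps of this class, the shift of the barrier has +1.7 kcal/mol as its median and +0.9 kcal/mol to +2.3 kcal/mol as the span of eight in ten; this step, itself counted, lies above that span. With a further step of the class in view, add 1.7 kcal/mol to its barrier in the gas phase to estimate the one in the conductor-like model of toluene; the margin on that is 0.8 kcal/mol (so far does the span reach from its median); that margin is on the change of medium alone. This step's barrier by the rule is 5.9 kcal/mol plus 1.7 kcal/mol, which is 7.6 kcal/mol, and the calculation in the conductor-like model of toluene has 9.3 kcal/mol; the gap, 1.7 kcal/mol, lies outside the margin; had nothing been added, 3.4 kcal/mol would lie between the two. A basis as small as def2-SVP describes oxidised sulfur poorly. This step's gas-phase barrier is better taken from ωB97M-V/def2-TZVP, which on the same geometries gives 17.3 kcal/mol.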